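Which bonds change, and between which labelled atoms, in the step `O=[N+]([O-])c1ccc(-c2cc[c:2](-[c:3]3[n:7][o:5][c:1](=O)[o:6]3)cc2)cc1>>O=[C:1]=[O:5].O=[N+]([O-])c1ccc(-c2cc[c:2]([N:7]=[C:3]=[O:6])cc2)cc1`? As drawn, from left to right, this step is a loss of carbon dioxide from a dioxazolone to an isocyanate (the Lossen type).

C2-N7 has to be made, while C2-C3, N7-O5 and C1-O6 have to be broken. The reactant is a single molecule built on two linked benzene rings. One ring carries the dioxazolone para to the link between the rings, and the other carries a nitro group para to that link. The dioxazolone is a five-membered ring of two carbons, one nitrogen and two oxygens. Going round it, the atoms run C3, N7, O5, C1, O6 and back to C3. C3 is the ring carbon that bears the aryl group, and C2 is the benzene carbon bonded to it. C1 is the carbonyl carbon: it has one oxygen outside the ring and is bonded to O5 and O6 inside it. N7 bears no substituent and has just two neighbours, C3 and O5. The formal charges as drawn stand on the nitrogen and one oxygen of the nitro group.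

C2-C3 breaks and C2-N7 forms, so the aryl group passes from carbon to nitrogen. N7-O5 breaks, and C1-O6 breaks as well, so the ring is gone and one molecule has become two. C1 departs with O5 and its carbonyl oxygen as carbon dioxide, and O5-C1 rises to a double bond. C3 is left bonded to N7 and O6, and C3-O6 rises to a double bond. The new isocyanate group stands on C2, para to the benzene ring that carries the nitro group.

Both barriers count from the reactant at its lowest located minimum, at B3LYP-D3(BJ)/def2-SVP, with geometries and harmonic frequencies of that level, as an ideal gas at 298.15 K and 1 atm; in this class one molecule passes through the saddle point. From electronic to Gibbs free energy a barrier adds three changes: zero-point energy, thermal enthalpy, and entropy times minus the temperature. In electronic energy 42.3 kcal/mol, in free energy 37.6 kcal/mol: this reaction's correction comes to -4.7 kcal/mol. By itself the entropy term is -2.2 kcal/mol: on one molecule's way to the saddle point, translation and nearly all rotation stay as they were. In the 233 reactions counted for this class the median correction is -4.2 kcal/mol, four in five from -4.8 kcal/mol to -3.7 kcal/mol; here it lies inside that range. A margin of 0.6 kcal/mol around the electronic barrier less 4.2 kcal/mol took in at least four in five of these reactions: keep it for a further reaction. 42.3 kcal/mol less 4.2 kcal/mol leaves 38.1 kcal/mol; computed: 37.6 kcal/mol; the gap, 0.5 kcal/mol, lies inside the margin.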